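`Fc1ccc([N:7]=[N+:9]=[N-:3])cc1.C[C:8]#[C:4]Br>>C[c:8]1[n:7](-c2ccc(F)cc2)[n:9][n:3][c:4]1Br`

`CC(C)(C)[N:7]=[N+:9]=[N-:3].C[C:8]#[C:4]Br>>CC(C)(C)[n:7]1[n:9][n:3][c:4](Br)[c:8]1C`

Each of the two reactions drawn here, read from left to right, is a 1,3-dipolar cycloaddition of an azide to an alkyne.

One group separates the two drawings: the group on N7 of the azide, a 4-fluorophenyl group in the 4-fluorophenyl member and a tert-butyl group in the tert-butyl member. N7 is a reacting atom and it gains a bond, so the changed group sits directly on the reaction site. The 4-fluorophenyl group is joined to N7 through a ring carbon. Its fluorine stands on the ring carbon opposite that one, on no reacting atom and next to none. The tert-butyl group is joined to N7 through a central carbon that carries three methyl groups. In both members the azide is a chain of three nitrogens, N7, N9 and N3, drawn with a plus charge on N9 and a minus charge on N3. The partner is the same alkyne in both: a triple bond between C8 and C4, with a methyl group on C8 and a bromine on C4. Two bonds form, N7-C8 and N3-C4, and no bond breaks. The products are triazoles: five-membered rings of N7, N9, N3, C4 and C8, in that order, with bromine on C4, methyl on C8 and the changed group still on N7.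

The geometries come from the gas phase for both media; every barrier below is an electronic energy at B3LYP-D3(BJ)/def2-SVP; both members' barriers are counted from the separated molecules; at 1.0 kcal/mol or less a gap counts as too close to call.

The 4-fluorophenyl member's barrier stands at 16.1 kcal/mol and the tert-butyl member's at 17.6 kcal/mol in the gas phase: the 4-fluorophenyl member has the lower barrier, by 1.5 kcal/mol.

In a conductor-like polarizable continuum model of acetonitrile, the 4-fluorophenyl member has a barrier of 17.1 kcal/mol and the tert-butyl member one of 18.4 kcal/mol: the 4-fluorophenyl member has the lower barrier, by 1.3 kcal/mol.

Going from the gas phase to the conductor-like model of acetonitrile, the barrier of the 4-fluorophenyl member moves by +1.0 kcal/mol, that of the tert-butyl member by +0.8 kcal/mol; with its sign, as the tert-butyl member's barrier less the 4-fluorophenyl member's, the gap reads +1.5 kcal/mol and then +1.3 kcal/mol: a move of 0.2 kcal/mol.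

Across 420 counted pairs of 327 reactions in this class, a single barrier moves by a median of 2.0 kcal/mol, the gap of a pair by a median of 0.3 kcal/mol, signs left aside; eight of ten gaps stay within 0.8 kcal/mol; among the 226 pairs with a called gap in the gas phase the order is the same in the conductor-like model of acetonitrile for 185, the other way round for none and too close to call for 41; this pair is among those counted.

For a further pair of this class, the gap in the gas phase stands for the gap in the conductor-like model of acetonitrile, give or take 0.8 kcal/mol in eight cases of ten; against a gap's 0.3 kcal/mol, a barrier's own median move is 2.0 kcal/mol: twice as much or more; how true the continuum model is lies outside these numbers.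

The gap of this pair moves by 0.2 kcal/mol, which lies within the 0.8 kcal/mol that covers eight cases of ten; the 4-fluorophenyl member has the lower barrier in the gas phase and in the conductor-like model of acetonitrile alike: the order holds.

How often such an estimate holds was counted on some computed cases of the class; for further cases it may hold less often.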